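Which number is "the barrier" for this nitrone and this imine?

Start with the step as drawn: `COC(=O)C[N+:7](=[CH2:8])[O-:9].C1CC1[N:6]=[CH2:2]>>COC(=O)C[N:7]1[CH2:8][CH2:2][N:6](C2CC2)[O:9]1`. On the left, `[CH2:8]=[N+:7]([O-:9])CC(=O)OC` has a formal positive charge on N7. Bonded to N7 are O9, with its formal negative charge, and the methylene end C8, through a double bond. The third group on N7 is a methylene carrying the methyl ester, which puts the ester one carbon away from that nitrogen. In `[CH2:2]=[N:6]C1CC1`, the cyclopropyl group sits directly on N6, and N6 is double-bonded to the methylene end C2. C8 and C2 carry only hydrogens.

Two bonds form, C8-C2 and O9-N6, while C8-N7 and C2-N6 each drop to a single bond. The product, `COC(=O)CN1CCN(C2CC2)O1`, holds a five-membered ring. As drawn, from left to right, this step is a 1,3-dipolar cycloaddition of a nitrone to an imine. This way round is one of two ways in which these two partners could add; calculation alone does not settle which way such partners take in an experiment. The transition state discussed here has the exo shape.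

What is open? How high is the saddle point? From which starting point is its height counted? How far does the number move with the method and the surroundings?

We need a convention before any energy: the level is ωB97M-V/def2-TZVP//B3LYP-D3(BJ)/def2-SVP in the gas phase, the energies are given in electronic energy and a barrier is counted from the separated molecules, unless something else is named. The climb to the saddle point comes out as a 19.3 kcal/mol barrier at ωB97M-V/def2-TZVP//B3LYP-D3(BJ)/def2-SVP in the gas phase, in electronic energy, above the separated molecules.

Two partners offer a second starting point, the complex that they form. The same saddle point then carries a 25.1 kcal/mol barrier at ωB97M-V/def2-TZVP//B3LYP-D3(BJ)/def2-SVP in the gas phase, in electronic energy, above the complex of the two partners. How far apart do the two zeros lie? Counted from the complex of the two partners the barrier in electronic energy at B3LYP-D3(BJ)/def2-SVP in the gas phase is 10.3 kcal/mol higher than counted from the separated molecules. Keep basis-set superposition in mind: with a double-zeta basis, partners that sit close use each other's basis functions, so the complex and the saddle point both come out a few kcal/mol too low relative to the separated molecules.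

Now keep the structures fixed and change only the method of computing their energies. With the saddle point and the minima on both sides kept as optimised at B3LYP-D3(BJ)/def2-SVP, the barrier in electronic energy above the separated molecules in the gas phase comes to 12.2 kcal/mol at B3LYP-D3(BJ)/def2-SVP, 17.0 kcal/mol at B3LYP/6-31G(d), 10.3 kcal/mol at PBE0-D3(BJ)/def2-SVP, 14.6 kcal/mol at ωB97X-D/def2-SVP and 19.3 kcal/mol at ωB97M-V/def2-TZVP. Three of these methods can be set against the one that produced the geometries. Two of the shifts point one way: with B3LYP-D3(BJ)/def2-SVP as the reference, B3LYP/6-31G(d)//B3LYP-D3(BJ)/def2-SVP gives a barrier, counted from the separated molecules, that is 4.8 kcal/mol higher, in electronic energy in the gas phase, and with B3LYP-D3(BJ)/def2-SVP as the reference, ωB97X-D/def2-SVP//B3LYP-D3(BJ)/def2-SVP gives a barrier, counted from the separated molecules, that is 2.4 kcal/mol higher, in electronic energy in the gas phase. The third points the other way: with B3LYP-D3(BJ)/def2-SVP as the reference, PBE0-D3(BJ)/def2-SVP//B3LYP-D3(BJ)/def2-SVP gives a barrier, counted from the separated molecules, that is 1.9 kcal/mol lower, in electronic energy in the gas phase.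

Last come the surroundings, with two continuum models for each of two solvents. For the first solvent, the barrier, counted from the separated molecules, rises by 3.1 kcal/mol on the way from the gas phase into a conductor-like polarizable continuum model of acetonitrile, at B3LYP-D3(BJ)/def2-SVP, in electronic energy, and the barrier, counted from the separated molecules, rises by 2.1 kcal/mol on the way from the gas phase into the SMD (solvation model based on density) continuum model of acetonitrile, at B3LYP-D3(BJ)/def2-SVP, in electronic energy. For the second, the barrier, counted from the separated molecules, rises by 1.6 kcal/mol on the way from the gas phase into a conductor-like polarizable continuum model of toluene, at B3LYP-D3(BJ)/def2-SVP, in electronic energy, and the barrier, counted from the separated molecules, rises by 1.2 kcal/mol on the way from the gas phase into the SMD (solvation model based on density) continuum model of toluene, at B3LYP-D3(BJ)/def2-SVP, in electronic energy.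

Where does the step lead? The step shows a 0.9 kcal/mol reaction energy at ωB97M-V/def2-TZVP//B3LYP-D3(BJ)/def2-SVP in the gas phase, in electronic energy, between the minima at the two ends of the path. The same step shows an 8.7 kcal/mol reaction energy at B3LYP-D3(BJ)/def2-SVP in the gas phase, in electronic energy, between the minima at the two ends of the path.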